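`C[CH:2]=[CH2:9].C=C[CH2:7][NH2:8]`

How far is the barrier of this step corrected, and what margin do I keep for a further step of its kind?

Start with the ring of six reacting atoms at the saddle point, C2, H7, C7, N8, H8 and C9, in the reaction `C[CH:2]=[CH2:9].C=C[CH2:7][NH2:8]>>[H]/[N:8]=[CH:7]/C=C.C[CH2:2][CH3:9]`. The class of this step gathers steps that start from two molecules, drawn from a public data set and recomputed at one level, in each of which, as here, two carbon-hydrogen bonds form, a carbon-hydrogen bond breaks, a hydrogen-nitrogen bond breaks, a carbon-nitrogen single bond becomes a double bond and a carbon-carbon double bond becomes a single bond. In the steps of one class the same bonds change and the same ones share an atom; the members have at most 10 non-hydrogen atoms.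

Now take the two molecules in turn. One is propene: C2 carries a methyl group and one hydrogen, and C9 is the methylene end, joined to C2 by the double bond. The other is allylamine: C7 is a carbon that carries H7, one further hydrogen, a vinyl group and the amino nitrogen N8, and N8 carries H8 and one further hydrogen. Both hydrogens that change partners come from the amine. The H7-C7 bond breaks and C2-H7 forms. The H8-N8 bond breaks and C9-H8 forms. The C2-C9 bond drops to a single bond, and C7-N8 rises to a double bond. The products are propane, with a new hydrogen on each of its former alkene carbons, and an imine, in which C7 now bears one hydrogen and N8 bears one hydrogen.

In this class two molecules meet at the saddle point; level, geometries and harmonic frequencies: B3LYP-D3(BJ)/def2-SVP, gas phase; both barriers count from the separated molecules. Vibrations keep half a quantum each even at absolute zero: the zero-point energy; its change on the way to the saddle point goes into the barrier. This step has an electronic barrier of 32.0 kcal/mol; with zero-point energy it stands at 29.0 kcal/mol: a correction of -3.0 kcal/mol. Over 51 counted steps of the class: a median correction of -3.2 kcal/mol, -3.7 kcal/mol to -2.8 kcal/mol for four in five; this step's correction lies inside that range. A margin of 0.5 kcal/mol around the electronic barrier less 3.2 kcal/mol took in at least four in five of these steps: keep it for a further step. For this step the median correction gives 28.8 kcal/mol, the computed barrier 29.0 kcal/mol: a gap of 0.2 kcal/mol, inside the margin. This step's electronic barrier is better taken from ωB97M-V/def2-TZVP, which on the same geometries gives 42.9 kcal/mol.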